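`O=[C:3]1[CH2:6][C:1](c2ncco2)=[CH:4][CH2:5][O:9]1` is a six-membered ring. C3 carries the carbonyl oxygen and is bonded to the ring oxygen O9 and to the methylene carbon C6. The second methylene carbon, C5, stands on the other side of O9. C1 carries the oxazole ring and is double-bonded to C4. An ester group thus sits inside the ring, and the oxazole stands on the alkene carbon next to C6.

Which bonds change? C6-C3 breaks and C5-O9 breaks. O9-C3 rises to a double bond, C6-C1 rises to a double bond, C4-C5 rises to a double bond, and C1-C4 drops to a single bond. Carbon dioxide leaves, and what remains is `[CH2:5]=[CH:4][C:1](=[CH2:6])c1ncco1`, a diene with the oxazole on C1.

What should such a step cost? The forecaster pictured a concerted retro-cycloaddition, the reverse of a diene adding to carbon dioxide. It reasoned that two sigma bonds breaking in one step would weigh on the barrier, and that carbon dioxide would be a poor dienophile. The forecaster thought the oxazole on C1 would ease the barrier slightly. It expected a barrier typical of concerted thermal decarboxylations of such lactones. The forecaster reasoned that the pi bonds of carbon dioxide and the conjugation of the diene would roughly repay the two sigma bonds lost. It expected a slightly negative reaction energy.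

How high is the saddle point? To set the terms, unless something else is named, an energy here is an electronic energy at ωB97M-V/def2-TZVP on geometries from B3LYP-D3(BJ)/def2-SVP in the gas phase, and a barrier is counted from the reactant at its lowest located minimum. The calculation finds a barrier in electronic energy above the reactant at its lowest located minimum at ωB97M-V/def2-TZVP//B3LYP-D3(BJ)/def2-SVP in the gas phase that comes to 45.9 kcal/mol. The blind forecast of 40.0 kcal/mol for the barrier in electronic energy above the reactant at its lowest located minimum at ωB97M-V/def2-TZVP//B3LYP-D3(BJ)/def2-SVP in the gas phase was 5.9 kcal/mol too low.

And the balance of the step? The fragmentation comes with a reaction energy of 4.3 kcal/mol in electronic energy between the separate, relaxed molecules of the two sides at ωB97M-V/def2-TZVP//B3LYP-D3(BJ)/def2-SVP in the gas phase. The blind forecast of -8.0 kcal/mol for the reaction energy in electronic energy between the separate, relaxed molecules of the two sides at ωB97M-V/def2-TZVP//B3LYP-D3(BJ)/def2-SVP in the gas phase was 12.3 kcal/mol too low.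

What becomes of the barrier in other kinds of energy? With zero-point energy included, the step has a barrier in electronic energy with zero-point energy above the reactant at its lowest located minimum at ωB97M-V/def2-TZVP//B3LYP-D3(BJ)/def2-SVP in the gas phase that comes to 43.6 kcal/mol.

The enthalpy of activation is the heat content of the saddle point minus that of the reactant, each with its zero-point and thermal energy included. Counted this way, the step shows a barrier in enthalpy above the reactant at its lowest located minimum at ωB97M-V/def2-TZVP//B3LYP-D3(BJ)/def2-SVP in the gas phase that comes to 43.6 kcal/mol.

Free energy is the next kind. Here the calculation reaches a barrier in free energy (harmonic, 1 atm) above the reactant at its lowest located minimum at ωB97M-V/def2-TZVP//B3LYP-D3(BJ)/def2-SVP in the gas phase that comes to 44.6 kcal/mol. With the low modes treated apart, the step carries a barrier in free energy (low modes after Grimme, 1 atm) above the reactant at its lowest located minimum at ωB97M-V/def2-TZVP//B3LYP-D3(BJ)/def2-SVP in the gas phase that comes to 44.1 kcal/mol.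

What of the standard state? The two treatments stand at a barrier in free energy (harmonic, 1 M) above the reactant at its lowest located minimum at ωB97M-V/def2-TZVP//B3LYP-D3(BJ)/def2-SVP in the gas phase that comes to 44.6 kcal/mol and a barrier in free energy (low modes after Grimme, 1 M) above the reactant at its lowest located minimum at ωB97M-V/def2-TZVP//B3LYP-D3(BJ)/def2-SVP in the gas phase that comes to 44.1 kcal/mol.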